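What barrier does this step have, and what margin do I keep on a further step of its class?

Let us read the drawing, beginning with the groups at the reacting atoms: `CO[B:1](OC)[CH2:2]/[CH:3]=[CH:7]/Cl.c1csc([CH:5]=[O:6])c1>>CO[B:1](OC)[O:6][C@H:5](c1cccs1)[C@H:7](Cl)[CH:3]=[CH2:2]`. As drawn, from left to right, this step is an allylboration of an aldehyde.

The boron compound is `CO[B:1]([CH2:2]/[CH:3]=[CH:7]/Cl)OC`. Its boron atom B1 carries two methoxy groups and the methylene carbon C2. C2 is bonded to C3, and C3 is joined by a double bond to C7. C7 bears a chlorine atom and a hydrogen. The aldehyde is `[O:6]=[CH:5]c1cccs1`. Its carbonyl carbon C5 bears a hydrogen and a thiophene ring, attached at a ring carbon next to sulfur, and O6 is the carbonyl oxygen.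

Now the bonds. C7-C5 forms, joining the chlorine-bearing end of the alkene to the carbonyl carbon. B1-O6 forms, joining boron to the carbonyl oxygen. C2-B1 breaks, which takes the methylene carbon off boron. C7-C3 drops to a single bond, C3-C2 rises to a double bond, and O6-C5 drops to a single bond. At the saddle point the reacting atoms form a ring of six atoms, in a chair.

The product is `[CH2:2]=[CH:3][C@@H:7](Cl)[C@H:5]([O:6][B:1](OC)OC)c1cccs1`. What is new in it is a carbon-carbon bond between two stereocentres, C5 and C7: C5 now bears O6 and the thiophene ring, C7 the chlorine and a vinyl group made of C3 and C2, and B1 has three oxygens.

Both barriers count from the separated molecules, at B3LYP-D3(BJ)/def2-SVP, with geometries and harmonic frequencies of that level, as ideal gases at 298.15 K and 1 atm each; in this class two molecules meet at the saddle point. A Gibbs free energy of activation adds to the electronic barrier the changes in zero-point energy, thermal enthalpy and, times minus the temperature, entropy. This step's barrier is 2.6 kcal/mol in electronic energy and 19.2 kcal/mol in free energy: a correction of +16.6 kcal/mol. +16.3 kcal/mol is the entropy term by itself: where two molecules moved and turned freely, one unit does so at the saddle point, and the rest has become vibration. 56 steps counted for the class: a median correction of +17.2 kcal/mol, four in five between +16.3 kcal/mol and +18.2 kcal/mol; this step's correction lies inside that range. Adding 17.2 kcal/mol to the electronic barrier of each of these steps gave the one in free energy to within 1.0 kcal/mol in at least four cases in five: the margin to keep. Tried on this step: 2.6 kcal/mol and 17.2 kcal/mol add up to 19.8 kcal/mol; the calculation gives 19.2 kcal/mol: 0.6 kcal/mol off, inside the margin. On the same geometries the more reliable ωB97M-V/def2-TZVP gives this step an electronic barrier of 11.3 kcal/mol.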